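`C[C@H]1[NH:2][C@H:1]1[CH2:5][CH:4]=O`

Notes to self on this rearrangement. N2 is a ring nitrogen with one hydrogen on it, in a three-membered ring with C1 and a second carbon that bears a methyl group. C1 carries the methylene C5 outside the ring, and C5 carries the aldehyde carbon C4, so the carbonyl sits two bonds away from the ring. The whole thing as drawn: `C[C@H]1[NH:2][C@H:1]1[CH2:5][CH:4]=O>>C[C@@H]([NH:2][CH:4]=O)[CH:1]=[CH2:5]`.

Reading the labels across the arrow: N2-C4 forms, C5-C4 breaks, N2-C1 breaks, and C1-C5 rises to a double bond. On the right the nitrogen carries a formyl group, and C1 and C5 make up a vinyl group on the carbon next to N2. The three-membered ring is gone. C4 keeps its oxygen and its hydrogen, and the methyl-bearing carbon keeps both its methyl group and its bond to N2. N2, C1, C4 and C5 show the same hydrogen counts on both sides, so no hydrogen changes place. C1 is a stereocentre on the left and a plain alkene carbon on the right. The reacting atoms N2, C4, C5 and C1 form a ring of four atoms at the transition state.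

From the structures alone, what would one think? The forecaster reasoned that a ring this tight could not easily align all three changes in one sweep. It expected two stages. The forecaster pictured the nitrogen lone pair reaching for the electrophilic aldehyde carbon to open the path. That addition should give a fused bicycle with a tetrahedral C4, and that stage should be the costly one because the arm and the carbonyl would have to bend. The forecaster expected a collapse next: C5-C4 would lengthen, the electrons left on C5 would push into a double bond to C1, and N2-C1 would depart. The forecaster argued that negative charge growing on oxygen would help drive this collapse. N2-C4 should therefore change before N2-C1. The forecaster guessed a transition state in a central position. It reasoned that the small ring would cost energy and that opening the three-membered ring would give energy back. It guessed a figure for the barrier from those two considerations.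

Now the path itself, with the calculation in hand. Conventions for these notes: energies are given in electronic energy at B3LYP-D3(BJ)/def2-SVP in the gas phase, unless something else is named, and a barrier is counted from the minimum at the reactant end of the path. One more convention: by bond order is meant the Wiberg bond order in the IAO basis, by charge the IAO charge. Three distances to watch along the way are N2-C4, C5-C4 and N2-C1, each with its bond order beside it. 1% into the stretch of the path in which the bonds change, the electronic energy at B3LYP-D3(BJ)/def2-SVP in the gas phase stands at 10.4 kcal/mol above the minimum at the reactant end of the path; N2-C4 is 2.19 Å long (bond order 0.13), C5-C4 is 1.55 Å long (0.95), N2-C1 is 1.48 Å long (0.95).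

Next comes the top of the climb. Where does the transition state lie? The transition state comes at 40% of the stretch of the path in which the bonds change. The climb to it comes out as a barrier in electronic energy above the minimum at the reactant end of the path at B3LYP-D3(BJ)/def2-SVP in the gas phase that comes to 46.9 kcal/mol. Beside it stands a barrier in electronic energy above the minimum at the reactant end of the path at ωB97M-V/def2-TZVP//B3LYP-D3(BJ)/def2-SVP in the gas phase that comes to 49.6 kcal/mol. On the height: the blind forecast of 40.0 kcal/mol for the barrier in electronic energy above the minimum at the reactant end of the path at B3LYP-D3(BJ)/def2-SVP in the gas phase was 6.9 kcal/mol too low. The blind forecast that the transition state would be central holds: judged by how far the bond changes have come, the transition state is central.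

Do the bonds change together or one after the other? Take the three bonds one by one. N2-C4 is half changed at 32% of the stretch of the path in which the bonds change; C5-C4 is half changed at 45% of that stretch; N2-C1 is half changed at 42% of that stretch. At the transition state, N2-C4 is further along than C5-C4. For the sequence of events, the blind forecast that N2-C4 would change before N2-C1 along the path has the numbers leaning in its favour: they put N2-C4 ahead, though not by enough on every measure for a firm call. The forecast that the path would run in two stages does not hold: the path runs in one stage.

Back to the molecule past the top, and to the same three distances. 51% into the stretch of the path in which the bonds change, the electronic energy at B3LYP-D3(BJ)/def2-SVP in the gas phase stands at 40.3 kcal/mol above the minimum at the reactant end of the path; N2-C4 is 1.52 Å long (bond order 0.89), C5-C4 is 1.97 Å long (0.37), N2-C1 is 1.94 Å long (0.26). At 51% of that stretch the path is not yet at its end: the energy there lies 64.7 kcal/mol above the minimum at the product end of the path. The step has a reaction energy in electronic energy between the minima at the two ends of the path at B3LYP-D3(BJ)/def2-SVP in the gas phase that comes to -24.4 kcal/mol.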